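Which bonds have to be made and which broken, and between which labelled atoms? Read them off the drawing: `O=c1o[cH:1][cH:3][cH:7][c:2]1Cl.C1CC1[C:4]#[CH:9]>>O=C1O[C@H:1]2[CH:3]=[CH:7][C@:2]1(Cl)[C:4](C1CC1)=[CH:9]2`. As drawn, from left to right, this step is a Diels-Alder reaction of a 2-pyrone with an alkyne. C2-C4 and C1-C9 are the two new bonds on the product side, and no link between two atoms is gone there. What are the molecules? On the left you have the pyrone, a six-membered ring with one ring oxygen and a carbonyl group beside it, and the alkyne, a terminal one with a cyclopropyl ring on C4 and a hydrogen on C9. What sits at the reacting atoms of the pyrone? C1 carries a hydrogen and the ring oxygen, and C2 carries the chlorine and the carbonyl carbon. On the right you have one molecule, a bridged bicycle with C1 and C2 as its bridgeheads, linked by three bridges of two atoms each: C3 and C7, then C9 and C4, then the ring oxygen and the carbonyl carbon. And the bonds already there? C3-C1 and C2-C7 each drop to a single bond, C7-C3 rises to a double bond, and C4-C9, a triple bond in the alkyne, is a double bond in the product. The comparison is of electronic energies in the gas phase; the geometries come from B3LYP-D3(BJ)/def2-SVP and stay the same at both levels; each reaction energy is taken between the separate, relaxed molecules of the two sides. For this step the calculation gives a reaction energy of -33.4 kcal/mol at M06-2X/def2-TZVP and of -38.8 kcal/mol at ωB97M-V/def2-TZVP: the reaction energy shifts by -5.4 kcal/mol. Within the class, over 389 counted steps, the shift has a median of -4.9 kcal/mol, eight of ten from -5.9 kcal/mol to -4.3 kcal/mol; this step is among those counted and lies inside that span. For a further step of this class, the reaction energy at ωB97M-V/def2-TZVP is estimated as the one at M06-2X/def2-TZVP less 4.9 kcal/mol, allowing 1.0 kcal/mol (how far the span above reaches from its median); such a margin covers the move from one level to the other and says nothing of the error left at the second. Worked on this step, -33.4 kcal/mol less 4.9 kcal/mol makes -38.3 kcal/mol; at ωB97M-V/def2-TZVP the calculation gives -38.8 kcal/mol, a gap of 0.5 kcal/mol, inside the margin.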